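Look at the drawing with me: `CO[C:2](=[S:6])[O:3][c:8]1ccc(-c2ccccc2Cl)cc1>>CO[C:2]([S:6][c:8]1ccc(-c2ccccc2Cl)cc1)=[O:3]`. What sits on the reacting atoms on the left-hand side? C2 bears three groups: a methoxy group, a double bond to S6, and a single bond to O3. O3 is the bridge, bonded to C2 on one side and to C8 on the other. C8 is a carbon of a benzene ring, and both its ring neighbours bear hydrogen. Where is the substituent on that ring? Across from C8, in the para position, stands a second benzene ring, and this one bears a chlorine on the carbon next to the link between the two rings. S6 has one partner in the reactant, C2. As drawn, from left to right, this step is a 1,3 shift of an aryl group from oxygen to sulfur in O-aryl thiono compounds. Now, which bonds have to change? Read the two sides of the drawing against each other. C8-O3 breaks and C8-S6 forms: one bond is lost and one is gained, both at the same ring carbon. Around C2, C2-S6 drops to a single bond and O3-C2 rises to a double bond. And what is new in the product, `CO[C:2](=[O:3])[S:6][c:8]1ccc(-c2ccccc2Cl)cc1`? S6 now bears C2 and C8, as a bridge between the carbonyl carbon and the ring, and O3 bears C2 alone, as a carbonyl oxygen. On geometries from B3LYP-D3(BJ)/def2-SVP throughout: electronic energies in the gas phase, with barriers from the reactant at its lowest located minimum. From B3LYP/def2-SVP to B3LYP-D3(BJ)/def2-SVP this step's barrier goes from 43.7 kcal/mol to 43.6 kcal/mol: by -0.1 kcal/mol. Over 253 steps of the class, computed alike, that change has a median of -0.2 kcal/mol; its middle eight tenths run from -0.5 kcal/mol to +0.3 kcal/mol: this step lies inside that span. A small median move, -0.2 kcal/mol: the allowance is what to mind; the B3LYP-D3(BJ)/def2-SVP barrier of a next step computed alike is estimated from its B3LYP/def2-SVP barrier by adding the class's median, and 0.5 kcal/mol is the allowance: eight of ten or more of the counted steps lay inside. Taken as it is, this step's barrier at B3LYP/def2-SVP misses the one at B3LYP-D3(BJ)/def2-SVP by 0.1 kcal/mol; the sum with the median is 43.5 kcal/mol, 0.1 kcal/mol the distance left: within the allowance. This step is one of the 253 steps counted.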